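What sits on the reacting atoms in `CC(=O)OC[C:6](=O)[O:4]/[CH:5]=[N:8]/C>>CC(=O)OC[C:6](=O)[N:8](C)[CH:5]=[O:4]`? C5 carries one hydrogen and stands between O4 and N8. N8 bears a methyl group. C6 is a carbonyl carbon joined to O4 and to a methylene group, and that methylene carries an acetoxy group.

Which bonds change? N8-C6 forms and O4-C6 breaks. C5-O4 rises to a double bond, and C5-N8 drops to a single bond. The acyl group on O4 thus ends up on N8. As drawn, from left to right, this step is a Mumm rearrangement.

What would one expect from these structures? The forecaster pictured an acyl shift across the backbone through a tight ring. It reasoned that the nitrogen lone pair would meet C6 at a poor angle. It expected the carbonyl at C6 to distort toward a tetrahedral shape within that ring. The forecaster thought the methyl group on N8 would leave the lone pair facing the acyl group. It argued that the substituent on C6 should make that carbon electrophilic. It reasoned that the carbonyl forming at C5 would ease the departure of O4.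

The forecaster expected the step to run downhill. It reasoned that the nitrogen lone pair would be delocalized into two carbonyls in the product. It judged that an imidate ester linkage would give way to two amide-type linkages.

How high is the climb? Barriers are counted from the reactant at its lowest located minimum; unless something else is named they are given in electronic energy, in the gas phase, at ωB97M-V/def2-TZVP//B3LYP-D3(BJ)/def2-SVP. The calculation finds a 24.3 kcal/mol barrier in electronic energy above the reactant at its lowest located minimum at ωB97M-V/def2-TZVP//B3LYP-D3(BJ)/def2-SVP in the gas phase. The blind forecast of 32.0 kcal/mol for the barrier in electronic energy above the reactant at its lowest located minimum at ωB97M-V/def2-TZVP//B3LYP-D3(BJ)/def2-SVP in the gas phase lies 7.7 kcal/mol over the calculated value.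

What does the kind of energy do to that figure? Zero-point energy is the vibrational energy that a molecule keeps even in its lowest vibrational state. With that term included, the saddle point stands at a 23.4 kcal/mol barrier in electronic energy with zero-point energy above the reactant at its lowest located minimum at ωB97M-V/def2-TZVP//B3LYP-D3(BJ)/def2-SVP in the gas phase. Enthalpy brings a 23.2 kcal/mol barrier in enthalpy above the reactant at its lowest located minimum at ωB97M-V/def2-TZVP//B3LYP-D3(BJ)/def2-SVP in the gas phase. The harmonic treatment yields a 23.8 kcal/mol barrier in free energy (harmonic, 1 atm) above the reactant at its lowest located minimum at ωB97M-V/def2-TZVP//B3LYP-D3(BJ)/def2-SVP in the gas phase. A change of standard state leaves a 23.8 kcal/mol barrier in free energy (harmonic, 1 M) above the reactant at its lowest located minimum at ωB97M-V/def2-TZVP//B3LYP-D3(BJ)/def2-SVP in the gas phase. The treatment of low modes gives a 23.7 kcal/mol barrier in free energy (low modes after Grimme, 1 atm) above the reactant at its lowest located minimum at ωB97M-V/def2-TZVP//B3LYP-D3(BJ)/def2-SVP in the gas phase. With both changes in place, the computed value is a 23.7 kcal/mol barrier in free energy (low modes after Grimme, 1 M) above the reactant at its lowest located minimum at ωB97M-V/def2-TZVP//B3LYP-D3(BJ)/def2-SVP in the gas phase.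

Where does the count start? The path opens from a minimum of its own, and from there the climb is a 20.7 kcal/mol barrier in electronic energy above the minimum at the reactant end of the path at ωB97M-V/def2-TZVP//B3LYP-D3(BJ)/def2-SVP in the gas phase.

Where does the step lead? The path ends with a -20.2 kcal/mol reaction energy in electronic energy between the minima at the two ends of the path at ωB97M-V/def2-TZVP//B3LYP-D3(BJ)/def2-SVP in the gas phase. The geometry level returns a -22.1 kcal/mol reaction energy in electronic energy between the minima at the two ends of the path at B3LYP-D3(BJ)/def2-SVP in the gas phase. The two molecules on their own show a -16.6 kcal/mol reaction energy in electronic energy between the separate, relaxed molecules of the two sides at ωB97M-V/def2-TZVP//B3LYP-D3(BJ)/def2-SVP in the gas phase. The blind forecast of -20.0 kcal/mol for the reaction energy in electronic energy between the separate, relaxed molecules of the two sides at ωB97M-V/def2-TZVP//B3LYP-D3(BJ)/def2-SVP in the gas phase lies 3.4 kcal/mol under the calculated value.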